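The forecaster's first thought came on seeing this line: `C(C[N:9]([C@H]1CC[C@H](OCC#Cc2c(oc3c2cccc3)-c2ccccc2)O[C@H]1C)Cc1ccccc1)C[CH2:4][Br:5]>>c1ccc(-c2oc3ccccc3c2C#CCO[C@@H]2O[C@H]([C@@H]([N+:9]3([CH2:4]CCC3)Cc3ccccc3)CC2)C)cc1.[Br-:5]`. The forecaster pictured the neutral N9 attacking C4 from the back side of the carbon-bromine bond. The step is a ring closure in which an amine displaces bromide from its own chain.

I check the drawing myself before going on. The reactant is neutral. N9 carries a benzyl group, a ring carbon and a four-carbon chain. C4 is the chain carbon that bears bromine. N9-C4 forms. C4-Br5 breaks. One product is a cation with a positive nitrogen. The other product is bromide. The new ring in the cation has five members. That is settled, and I go back to the forecaster.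

The forecaster reasoned that the step would make two charges from a neutral molecule. It reasoned that nothing would stabilise those charges in the gas phase. It argued that electrostatic attraction alone would hold them together. The forecaster concluded that C4-Br5 should be strongly stretched at the transition state. The forming N9-C4 bond should be fairly advanced there. The tether would place the nitrogen lone pair near C4, and that should lower the barrier. Nitrogen with three carbon substituents was thought to be a good, polarisable nucleophile. The forecaster expected the large molecule to help disperse the developing charge. Departing bromide might gain some stabilisation from nearby polarised hydrogens. The forecaster judged that quaternising N9 would work against all this. The forecaster judged that these effects would balance into one barrier value.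

I leave the forecast now and turn to the calculation.

Both geometries and energies were taken from OrbMol v2, a neural network potential. The measure is gas-phase electronic energy, from the path's first minimum. How high is this step? The computed result is a barrier that comes to 31.7 kcal/mol. The blind forecast of 24.0 kcal/mol for the barrier was 7.7 kcal/mol too low. For the balance between the two sides, I write down a reaction energy that comes to 9.4 kcal/mol from one end of the path to the other, where the products lie together as an ion pair. A single starting conformer lies behind the barrier.

Now the two bonds. Wiberg bond orders were computed with GFN2-xTB. I note an N9-C4 bond order of 0.36 at the transition state and a C4-Br5 bond order of 0.51.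

I take the breaking bond next. I begin with C4-Br5 of length 1.95 Å in the path's first minimum. Then comes C4-Br5 measuring 2.56 Å at the saddle point. The guess of 2.55 Å for C4-Br5 proved 0.01 Å too short.

I take the forming bond last. The computation yields N9-C4 at 1.54 Å at the end of the path. I set beside it N9-C4 measuring 2.01 Å in the transition structure. The guess of 2.08 Å for N9-C4 turned out 0.07 Å too long. The potential imitates ωB97M-V in def2-TZVPD. The reaction energy is uphill only because nothing solvates the ions in the gas phase: in a polar solvent such a ring closure runs downhill, to the ammonium salt.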